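`N#CC[C@@H:4]([CH3:1])[O:2][CH:6]=[O:7]>>N#CC[CH:4]=[CH2:1].[O:2]=[CH:6][OH:7]`

`Fc1ccccc1[C@@H:4]([CH3:1])[O:2][CH:6]=[O:7]>>Fc1ccccc1[CH:4]=[CH2:1].[O:2]=[CH:6][OH:7]`

Each of the two reactions drawn here, read from left to right, is an ester pyrolysis (syn elimination of an acid from a carboxylic or carbonic ester).

The two structures differ at a single place, the group on C4. In the cyanomethyl member, C4 carries a methylene carbon that bears the cyano group; in the 2-fluorophenyl member, C4 carries a benzene ring directly, with fluorine on the ring carbon next to the point of attachment. The rest of the drawing is common to both. Each molecule is a formate ester of a secondary alcohol: C4 also carries the methyl carbon C1 and the ester oxygen O2, and O2 is bound to the formyl carbon C6, which carries the carbonyl oxygen O7. In the same step, H1-C1 breaks, H1-O7 forms and C4-O2 breaks. C1-C4 rises to a double bond, O2-C6 rises to a double bond, and C6-O7 drops to a single bond. At the transition state, C1, H1, O7, C6, O2 and C4 form a ring of six atoms. The varied group therefore stands on a reacting atom, the one that gives up its bond to O2. The cyanomethyl member gives the alkene `C=CCC#N`, the 2-fluorophenyl member gives the alkene `C=Cc1ccccc1F`, and each also gives formic acid, `O=CO`.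

The two barriers have one kind of zero: the reactant at its lowest located minimum; no structure is optimised anew for either level: the geometries are those of B3LYP-D3(BJ)/def2-SVP; electronic energy and the gas phase hold for every barrier here; two barriers that lie 1.0 kcal/mol or less apart count as too close to call.

At M06-2X/def2-TZVP the calculation gives 55.6 kcal/mol for the cyanomethyl member and 52.6 kcal/mol for the 2-fluorophenyl member; the 2-fluorophenyl member's is the lower by 3.0 kcal/mol.

The barriers at ωB97M-V/def2-TZVP are 53.3 kcal/mol for the cyanomethyl member and 49.6 kcal/mol for the 2-fluorophenyl member; between the two lies a gap of 3.7 kcal/mol, the 2-fluorophenyl member being the lower.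

From M06-2X/def2-TZVP to ωB97M-V/def2-TZVP the cyanomethyl member's barrier moves by -2.3 kcal/mol and the 2-fluorophenyl member's by -3.0 kcal/mol; the 2-fluorophenyl member's barrier less the cyanomethyl member's makes a gap of -3.0 kcal/mol before the change and of -3.7 kcal/mol after, a move of 0.7 kcal/mol.

Across 154 counted pairs of 164 reactions in this class, 2.5 kcal/mol is the median size of a barrier's move and 0.3 kcal/mol that of a gap's; eight of ten gaps move by 0.8 kcal/mol or less; 100 of the pairs have a gap that is called at M06-2X/def2-TZVP: at ωB97M-V/def2-TZVP the order is kept in 98 of these, turned round in none and too close to call in 2; this pair is among those counted.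

For a further pair of this class, the estimate of the gap at ωB97M-V/def2-TZVP is the gap at M06-2X/def2-TZVP, to within 0.8 kcal/mol in eight cases of ten; the barriers themselves move at least twice as far: 2.5 kcal/mol in the median against 0.3 kcal/mol; these numbers are on the change of level alone, not on how true either level is.

This pair's own move of the gap, 0.7 kcal/mol, lies within the 0.8 kcal/mol of eight in ten; the pair's order holds: the 2-fluorophenyl member has the lower barrier at M06-2X/def2-TZVP and at ωB97M-V/def2-TZVP.

How often such an estimate holds was counted on some computed cases of the class; for further cases it may hold less often.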